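Start with the groups on the reacting atoms, as drawn: `c1cc([C:8]([CH:2]=[CH2:7])=[N+:4]=[N-:1])co1>>c1cc([C:8]2=[CH:2][CH2:7][N:1]=[N:4]2)co1`. The step drawn here, read from left to right, is a 1,5-electrocyclisation of a vinyldiazo compound to a 3H-pyrazole.

C8 is where everything meets in the reactant. It carries three groups: the diazo group through N4, the vinyl group through C2, and a furan ring. That furan is attached by a ring carbon with no direct bond to the ring oxygen, and C8 itself bears no hydrogen. C2 bears one hydrogen. C7, the methylene end of the vinyl group, bears two. N4 is the inner diazo nitrogen, with a formal positive charge; N1 is the terminal one, with a formal negative charge and nothing attached beyond N4. Read along the reacting atoms, the reactant is an open chain of five: C7, C2, C8, N4, N1, with C7 and N1 at its two ends. The furan ring stands on the middle atom of that chain.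

Now the changes. One new bond joins the two ends: C7-N1 forms. C7-C2 and C8-N4 drop to single bonds, and C2-C8 rises to a double bond. Between the two nitrogens the drawing has a double bond on both sides. The furan ring is drawn identically on both sides, with none of its bonds among the changes.

The product has a new five-membered ring. Its members are the five atoms of the chain, the two nitrogens adjacent, and it carries no formal charges. C7 is now a ring carbon with two hydrogens, bonded to N1.

Electronic energies in the gas phase, barriers from the reactant at its lowest located minimum; both levels on geometries from B3LYP-D3(BJ)/def2-SVP. -3.0 kcal/mol: by so much this step's barrier moves from M06-2X/def2-TZVP, 27.2 kcal/mol, to ωB97M-V/def2-TZVP, 24.2 kcal/mol. The class's own record, 54 steps computed alike: a median move of -3.4 kcal/mol, eight of ten from -3.8 kcal/mol to -3.0 kcal/mol: this step lies at the upper edge of that span. In eight of ten or more of these steps the class's median, added to the barrier at M06-2X/def2-TZVP, gave the barrier at ωB97M-V/def2-TZVP to within 0.4 kcal/mol: on a next step of the class computed alike allow for that much. For this step the sum is 23.8 kcal/mol and the barrier at ωB97M-V/def2-TZVP 24.2 kcal/mol: 0.4 kcal/mol apart, within the allowance.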